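Which bonds does the step `C[N-:7][N+:4]#[C:9]C(F)(F)F.C1CC1[CH:2]=[CH2:3]>>C[N:7]1[N:4]=[C:9](C(F)(F)F)[C@@H:2](C2CC2)[CH2:3]1` make and break, and where does its barrier stand? As drawn, from left to right, this step is a 1,3-dipolar cycloaddition of a nitrile imine to an alkene.

Two bonds have to be made, C9-C2 and N7-C3, and no bond is drawn as breaking outright. C2-C3 drops to a single bond, and C9-N4, drawn triple in the nitrile imine, is drawn double in the product. In the nitrile imine, N7 bears the negative formal charge and a methyl group, N4 bears the positive formal charge, and C9 bears a trifluoromethyl group. The alkene is vinylcyclopropane: C3 is its terminal methylene, and C2 bears one hydrogen and the cyclopropyl group. The product is a neutral five-membered ring, drawn with no formal charge on any atom, in which the ring runs N7, N4, C9, C2, C3 and back to N7. C2 is a stereocentre there, drawn as one configuration, with the cyclopropyl group on the ring carbon next to C9.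

The zero of every barrier is the separated molecules; the level is B3LYP-D3(BJ)/def2-SVP throughout, and the kind of energy is electronic; the geometries are those optimised in the gas phase, and a solvent model enters by single-point energies on them. This step's barrier stands at 2.6 kcal/mol in the gas phase and at 4.8 kcal/mol in a conductor-like polarizable continuum model of acetonitrile: the change of medium shifts the barrier by +2.2 kcal/mol. In the class as counted, 217 steps, the median shift of the barrier is +2.2 kcal/mol; eight of ten lie between +1.4 kcal/mol and +3.0 kcal/mol; this step, itself counted, lies within that span. When a further step of the class is taken up, its barrier in the gas phase plus 2.2 kcal/mol stands for the one in the conductor-like model of acetonitrile; the margin on that is 0.8 kcal/mol, the farthest that the span runs from its median; no error of a continuum model is in that margin, only the spread of the shift. For the step at hand, 2.6 kcal/mol plus 2.2 kcal/mol gives 4.8 kcal/mol, the very value computed in the conductor-like model of acetonitrile, to the tenth; with nothing added the gap would be 2.2 kcal/mol.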